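What could the forecaster see, and what stayed hidden? It had the reaction as drawn: `[H]/N=[CH:8]\C[C:4](=O)[NH2:3]>>[H]/N=[C:8](\C[CH:4]=O)[NH2:3]`. It also had the list of bonds that change, the level, the medium and the question. Every number of the calculation stayed hidden from it.

The drawing itself settles a few things. N3 stands on C4, which also carries the carbonyl oxygen, and H8 stands on C8, the imine carbon. One methylene carbon joins C4 to C8. Across the arrow N3 and H8 have traded carbons: C4-N3 breaks and C8-H8 breaks, and N3-C8 forms and C4-H8 forms. Four bonds change in a single step, and the reacting atoms C4, N3, C8 and H8 form a ring of four atoms at the transition state.

From these structures alone, what should the barrier look like? The forecaster reasoned, mistakenly, that a double exchange of this kind would have no lone pair or pi system to relay the motion; in fact N3 has a lone pair, and C4 and C8 each carry a pi bond. It argued that the two carbons would have to approach closely, with both pi bonds partly broken at the saddle point. It concluded that the barrier would exceed what either single migration would cost. For the lengths, the forecaster pictured H8 shared between the two carbons at a distance it thought usual for such a bridging hydrogen. The forecaster thought C4-N3 would be stretched beyond a normal amide bond yet still partly bonded when H8 arrived. It judged the overall change to be close to thermoneutral. The forecaster concluded that the transition state would stand between the two ends, neither clearly early nor clearly late.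

Each of these claims needs its own number. How high is the saddle point? Before any height can be named, its reference has to be fixed: barriers are counted from the minimum at the reactant end of the path; unless something else is named they are given in electronic energy, in the gas phase, at M06-2X/def2-TZVP//B3LYP-D3(BJ)/def2-SVP. With that settled, the barrier in electronic energy above the minimum at the reactant end of the path in the gas phase, always with the saddle point and the minima on both sides as optimised at B3LYP-D3(BJ)/def2-SVP, comes to 95.2 kcal/mol at B3LYP-D3(BJ)/def2-SVP, 98.2 kcal/mol at ωB97M-V/def2-TZVP and 99.2 kcal/mol at M06-2X/def2-TZVP. The blind forecast of 82.0 kcal/mol for the barrier in electronic energy above the minimum at the reactant end of the path at M06-2X/def2-TZVP//B3LYP-D3(BJ)/def2-SVP in the gas phase came out 17.2 kcal/mol too low.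

How do the two ends of the path compare? The calculation places a reaction energy in electronic energy between the minima at the two ends of the path at M06-2X/def2-TZVP//B3LYP-D3(BJ)/def2-SVP in the gas phase that comes to 7.3 kcal/mol. At this level the reaction is more uphill than the nearly thermoneutral change the forecaster expected.

Next come the lengths, and H8 is the atom to ask about. It leaves one carbon and reaches another, so two distances are needed. The old bond shows C8-H8 measuring 1.10 Å at the reactant end of the path and C8-H8 measuring 1.46 Å at the transition state. The new one has C4-H8 measuring 1.12 Å at the product end of the path and C4-H8 measuring 1.76 Å at the transition state. The forecast of 1.35 Å for C4-H8 came out 0.41 Å too short.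

What of the nitrogen? The bond it reaches stands with N3-C8 measuring 1.37 Å at the product end of the path and N3-C8 measuring 1.53 Å at the transition state. The bond it leaves has C4-N3 measuring 1.36 Å at the reactant end of the path and C4-N3 measuring 1.65 Å at the transition state. The forecast of 1.95 Å for C4-N3 came out 0.30 Å too long.

Which of these motions carry the crossing itself? The saddle point has a single imaginary frequency of 955i cm-1. C8-H8 makes up 63% of the stretching of the four forming and breaking bonds in the imaginary mode, and C4-H8 makes up 37% of the stretching of the four forming and breaking bonds in the imaginary mode. For the nitrogen, N3-C8 makes up 0% of the stretching of the four forming and breaking bonds in the imaginary mode, and C4-N3 makes up 0% of the stretching of the four forming and breaking bonds in the imaginary mode.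

Lengths are one measure; the next is bonding itself. For that, by bond order is meant the Wiberg bond order in the IAO basis, by charge the IAO charge, at B3LYP-D3(BJ)/def2-SVP. The moving atom comes first: the calculation assigns a charge of 0.13 e on H8 at the reactant end of the path and a charge of -0.11 e on H8 at the transition state.

How far has each bond travelled? On the nitrogen side, N3-C8 has covered 69% of the way to its product bond order, and C4-N3 has covered 45% of the way to its product bond order. On the hydrogen side, C8-H8 has covered 53% of the way to its product bond order, and C4-H8 has covered 26% of the way to its product bond order. Along the path the bonds change in one stage, and along the path C4-H8 lags behind N3-C8.

Does the whole stand nearer one end? On average the four forming and breaking bonds stand at 48% of their change in bond order at the transition state, with a synchronicity of 0.82 at the transition state. The blind forecast that the transition state would be central holds: the saddle point is central.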